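On seeing `CC(C)(C)O[C@@:1](Oc1ccccc1)([N@H+:10]1CCc2oc(=O)n(C(=O)NCCCCc3ccccc3)c2C1)[O-:11].c1cc[nH:2][c:9](=[O:5])c1>>CC(C)(C)O[C@@:1](Oc1ccccc1)([N:10]1CCc2oc(=O)n(C(=O)NCCCCc3ccccc3)c2C1)[OH:11].c1cc[n:2][c:9]([OH:5])c1` the forecaster thought of the pyridone as a shuttle for two protons. The left-hand molecule is built around C1, which carries a tert-butoxy group, a phenoxy group, the negatively charged oxygen O11 and the ring nitrogen N10. N10 bears a positive charge and the hydrogen H10. It belongs to a six-membered ring fused to a five-membered ring, and that second ring carries a side chain with a carbonyl group, a nitrogen, four methylene groups and a phenyl ring. The pyridone is a six-membered ring in which N2 carries H2 and C9 carries the carbonyl oxygen O5. N2 and C9 are neighbours, so the two reacting sites of the pyridone sit on adjacent ring atoms. On the right-hand side O11 carries the former H2, N10 is neutral, and the pyridone has become a hydroxypyridine in which O5 carries the former H10. Two bonds form, O11-H2 and H10-O5, and two break, N10-H10 and N2-H2. The change drawn is a proton relay by way of 2-pyridone which converts a zwitterionic tetrahedral adduct into the neutral one.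

The forecaster reasoned that neighbouring ammonium and alkoxide centres on one carbon would lie very high in energy in the gas phase. The forecaster argued that the alkoxide would be a very strong base despite the pull of the two other oxygens on C1. It thought the ammonium a very strong acid, with an electron-poor carbon on N10 and an electron-withdrawing heterocycle beside it. Both transfers should therefore be favourable. The heavy atoms of the two partners should lie close and need little reorganisation. A large release of energy and that closeness should keep the barrier down. The forecaster judged the alkoxide the strongest driving partner. H2 should therefore stand near the middle of its transfer at the saddle point, with N2-H2 clearly stretched. The forecaster pictured O5 as a weakly basic carbonyl oxygen. H10 was thought to be transferred slightly less than H2, with N10-H10 only moderately lengthened.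

OrbMol v2 (a neural network potential) produced structures and energies. Barriers count from the minimum at the start of the path, in gas-phase electronic energy; at the reactant end the molecules form one complex. The climb comes out as a barrier of 5.8 kcal/mol; the blind guess of 2.5 kcal/mol for the barrier lies 3.3 kcal/mol under the calculated value. The right-hand side of the reaction has O11 holding the former H2, with an O11-H2 separation of 0.99 Å at the end of the path, and O5 holding the former H10, with H10-O5 of length 1.00 Å at the path's product end. For the two bonds that form, H10-O5 in the transition state, 1.41 Å, is longer than O11-H2, 1.14 Å. The bond orders are Wiberg's, taken from GFN2-xTB. These two bonds show an O11-H2 bond order of 0.51 at the saddle point and an H10-O5 bond order of 0.25. The two bonds that break show an N10-H10 bond order of 0.63 and an N2-H2 bond order of 0.35. Among the heavy atoms, the calculation yields a C1-O11 bond order of 1.12 and an O5-C9 bond order of 1.37. On the ammonium side, N10 holds H10, with N10-H10 at 1.05 Å at the start of the path. Next comes N10-H10 at 1.13 Å at the saddle point; the forecast of 1.18 Å for N10-H10 is 0.05 Å longer than the calculated value. In the pyridone, N2 holds H2, with N2-H2 of length 1.05 Å at the reactant end. The computed structure shows N2-H2 measuring 1.36 Å in the transition structure; the guess of 1.30 Å for N2-H2 is 0.06 Å shorter than the calculated value. The barrier is counted from one arrangement and conformer of the partners, and a lower one may exist. The potential approximates ωB97M-V in def2-TZVPD. The energy of the saddle point was lowered by three tenths of a kcal/mol, to agree with DFT on like steps. Zero-point energy is not part of the electronic energies, while a hydrogen moves in this step.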